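The bonds to be made and broken can be read straight from the drawing: `[CH2:6]=[S+:2][O-:3].FC(F)(F)[C:1]#[CH:8]>>FC(F)(F)[C:1]1=[CH:8][O:3][S:2][CH2:6]1`. The step drawn here, read from left to right, is a 1,3-dipolar cycloaddition of a sulfine (a thiocarbonyl oxide) to an alkyne. No bond breaks outright here. C6-C1 forms between the methylene end of the sulfine and the alkyne carbon C1, and O3-C8 forms between the sulfine oxygen and the other alkyne carbon, C8. C6-S2 drops to a single bond. S2 holds a formal plus charge and O3 a formal minus charge in the sulfine, and the product carries neither. C1-C8 is a triple bond in the alkyne and a double bond in the product. C6 carries two hydrogens, C1 carries the trifluoromethyl group, and C8 carries the alkyne hydrogen. In the product, C1, C8, O3, S2 and C6 make up a five-membered ring. Barriers are heights above the separated molecules; all barriers rest on electronic energies from B3LYP-D3(BJ)/def2-SVP; no structure was relaxed in a solvent model: each such model acts on the gas-phase geometries as they are. The barrier of this step is 7.9 kcal/mol in the gas phase, 9.4 kcal/mol in a conductor-like polarizable continuum model of toluene, a shift of +1.5 kcal/mol with the change of medium. Taking the 695 counted steps of the class together, the shifts centre on a median of +1.7 kcal/mol, with eight of ten inside +0.9 kcal/mol to +2.3 kcal/mol; this step belongs to those counted and lies within that span. Should a further step of the class come up, to get the barrier in the conductor-like model of toluene, add 1.7 kcal/mol to the one in the gas phase, the margin being 0.8 kcal/mol (so far does the span reach from its median); the margin is on the shift alone, not on how true the continuum model is. With this step's own numbers the rule reads 7.9 kcal/mol plus 1.7 kcal/mol, or 9.6 kcal/mol; computed in the conductor-like model of toluene, the barrier is 9.4 kcal/mol; the gap, 0.2 kcal/mol, lies inside the margin; with nothing added the gap would be 1.5 kcal/mol. A basis as small as def2-SVP describes oxidised sulfur poorly. B3LYP-D3(BJ)/def2-SVP puts this step's gas-phase barrier too low: on the same geometries ωB97M-V/def2-TZVP gives 17.8 kcal/mol.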